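The question: how far along its path does the saddle point of this step lie, how does that go with the reaction energy, and does this step stand with its class?

In the alkene `C[C:7](C)=[CH:3]c1ccncc1`, C7 carries two methyl groups and no hydrogen, while C3 carries one hydrogen and a pyridine ring, joined through the ring carbon opposite the ring nitrogen. The two ends of the double bond C3-C7 therefore carry different groups: C7 has two carbon substituents, both methyl, and C3 has one carbon substituent, the ring. In the nitrile sulfide `[CH:8]#[N+:6][S-:4]`, the reacting atoms run in a chain from C8 through N6 to S4. C8 carries a single hydrogen and is joined to N6 by a triple bond, N6 bears the formal positive charge, and S4, at the other end of the chain, bears the formal negative charge and carries nothing else. The product is `C[C:7]1(C)[S:4][N:6]=[CH:8][C@@H:3]1c1ccncc1`. It carries no formal charges, and it is a five-membered ring of three carbons, one nitrogen and one sulfur, with the pyridine ring as a substituent.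

The step drawn here, read from left to right, is a 1,3-dipolar cycloaddition of a nitrile sulfide to an alkene.

Two bonds form, and each joins one end of the nitrile sulfide to one end of the alkene. C8-C3 is a new bond between the hydrogen-bearing carbon of the nitrile sulfide and the ring-bearing carbon of the alkene. S4-C7 is a new bond between the sulfur and the carbon with the two methyl groups. C8-N6 drops to a double bond, and C3-C7 drops to a single bond. Nitrogen and sulfur stay joined to each other and become neighbours in the new ring. In the product, C7 carries its two methyl groups and is bonded to S4 and C3. C3 carries its hydrogen and the pyridine ring and is bonded to C8 and C7, and it is drawn as a stereocentre with one configuration. C8 keeps its hydrogen and stands in the double bond to N6.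

A bond's progress is the share made of its change in Wiberg bond order from end to end of the path; the energies, electronic, in the gas phase, at B3LYP-D3(BJ)/def2-SVP, count from the complex of the two partners. This step's barrier is 13.1 kcal/mol and its reaction energy -35.7 kcal/mol. At the saddle point C8-C3 measures 2.21 Å (bond order 0.29) and S4-C7 measures 2.84 Å (bond order 0.22). 27%: so far, on the mean, the two forming bonds have come at the saddle point; over 410 steps of the class, computed alike, the median is 27%, and the middle eight tenths run from 22% to 32%: this step lies inside that span. Halved at the median of their reaction energies, -33.6 kcal/mol, these steps show a median of 26% at the saddle points of the more downhill half and of 29% in the other half: in this class the bonds have come less far at the saddle points of the more downhill steps; this step is of the more downhill half. Its class beside two others computed alike, in the order of their median reaction energies; each gives that median and the median of how far the bonds have come at the saddle points: this step's class, 410 steps: -33.6 kcal/mol, 27%; a [2+2] cycloaddition of a ketene with a carbonyl compound to a beta-lactone, 342 steps: -30.7 kcal/mol, 34%; an ester pyrolysis (syn elimination of an acid from a carboxylic or carbonic ester), 54 steps: +9.6 kcal/mol, 53%. A next step of this step's class has 5 points to allow for around the class's median: eight of ten or more of its steps keep within that; less far the more downhill that next step is. With the geometries unchanged, a better level, ωB97M-V/def2-TZVP, gives this step a reaction energy of -45.0 kcal/mol. At ωB97M-V/def2-TZVP the median reaction energy for this step's class would be about -44 kcal/mol in place of -33.6 kcal/mol.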